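Student: If I quote a barrier for the break-up of `C[C:1]1(C)[NH:4][CH:6]2[CH2:9][N:8]2[NH:7]1`, how far does the number depend on the level I name?

Tutor: Start with the ring of atoms in which the bonds change. At the saddle point the reacting atoms C1, N4, C6, C9, N8 and N7 form a ring of six. Here is the labelled reaction: `C[C:1]1(C)[NH:7][N:8]2[CH2:9][CH:6]2[NH:4]1>>[H]/[N:7]=[N:8]/[CH:6]=[CH2:9].C[C:1](C)=[NH:4]`. Going round that ring, every second bond is given up. N4-C6 breaks, C9-N8 breaks, and C1-N7 breaks. The bonds that lie between them take up what is released. C6-C9 rises to a double bond, N8-N7 rises to a double bond, and C1-N4 rises to a double bond. Two molecules leave: `[H]/[N:7]=[N:8]/[CH:6]=[CH2:9]`, which keeps N7, N8, C6 and C9, and `C[C:1](C)=[NH:4]`, which keeps C1, N4 and the two methyl groups.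

Three bonds are lost and three are strengthened in the same step. How high is the saddle point above the starting molecule, and where do the products lie? A convention comes before any energy: the level is B3LYP-D3(BJ)/def2-SVP in the gas phase and the energies are given in electronic energy, unless something else is named; a barrier is counted from the minimum at the reactant end of the path. The saddle point and the minima on both sides were optimised there, and every other level is a single point on those structures.

For the climb, keeping the structures of the saddle point and of the minima on both sides as B3LYP-D3(BJ)/def2-SVP gave them, the barrier in electronic energy above the minimum at the reactant end of the path in the gas phase is 40.0 kcal/mol at B3LYP-D3(BJ)/def2-SVP, 40.4 kcal/mol at B3LYP/def2-SVP and 51.4 kcal/mol at ωB97M-V/def2-TZVP. What does the dispersion term contribute? Here, at B3LYP-D3(BJ)/def2-SVP, in electronic energy, the D3(BJ) dispersion term moves the barrier, counted from the minimum at the reactant end of the path, by 0.4 kcal/mol, which counts as about the same. What of the third level? There, in electronic energy in the gas phase, the change from B3LYP-D3(BJ)/def2-SVP to ωB97M-V/def2-TZVP//B3LYP-D3(BJ)/def2-SVP raises the barrier, counted from the minimum at the reactant end of the path, by 11.4 kcal/mol.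

Now to the products. The geometry's own level yields a reaction energy of 5.1 kcal/mol in electronic energy between the minima at the two ends of the path at B3LYP-D3(BJ)/def2-SVP in the gas phase. Leaving out the dispersion term, one obtains a reaction energy of 3.4 kcal/mol in electronic energy between the minima at the two ends of the path at B3LYP/def2-SVP//B3LYP-D3(BJ)/def2-SVP in the gas phase. The remaining single points come to a reaction energy of 8.4 kcal/mol in electronic energy between the minima at the two ends of the path at ωB97M-V/def2-TZVP//B3LYP-D3(BJ)/def2-SVP in the gas phase.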